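Seeing `c1c(ccc(OC)c1/[CH:7]=[CH:1]/C(c1cc(Cl)c(Cl)[nH]1)=O)OC.[CH:4]1[CH:2]=[CH:9]C[CH:8]=1>>C(=O)([C@@H:1]1[C@@H:8]2[CH:4]=[CH:2][C@@H:9](C2)[C@H:7]1c1cc(OC)ccc1OC)c1cc(Cl)c([nH]1)Cl`, the forecaster reasoned that the ketone should polarise the alkene and make C7 the electrophilic end. The forecaster was given the structures, the changing bonds, the method and the questions, and no number. It reasoned that C7 should carry the largest coefficient in the lowest empty orbital. The C7-C9 bond should then progress further than C1-C8. The forecaster thought the two methoxy groups would donate electron density into the enone and weaken that polarisation (it was mistaken about the meta methoxy group, as only the ortho one is conjugated with the enone). The difference between the two new bonds should therefore be moderate, and it should be smaller than with a simple unsubstituted enone. At the transition state the forecaster expected C7-C9 to be the shorter of the pair. The forecaster judged cyclopentadiene to be among the most reactive dienes. A simple enone should therefore give a low electronic barrier from the isolated molecules. The aryl group on C7 was expected to raise that barrier, since it would cost conjugation at the saddle point and make the alkene a poorer electron acceptor. The forecaster argued that the two chlorines would work the other way by making the acyl group somewhat more withdrawing, although the pyrrole ring would also donate into the carbonyl. Dispersion attraction in the gas phase should lower the electronic energy of the compact transition state. The forecaster concluded with one value for the barrier and one length for each new bond.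

The drawing shows a Diels-Alder reaction. In the reactants C7 carries the aryl ring, C1 carries the acyl group, and C8 and C9 are the ends of the diene unit. In the product C7-C9 and C1-C8 are new bonds, C7-C1, C9-C2 and C4-C8 each drop to a single bond, and C2-C4 becomes double. Both energies and geometries were produced by OrbMol v2, which is a neural network potential. The potential imitates ωB97M-V/def2-TZVPD. A small network taught on like steps at the potential's target DFT level corrected both geometries and energies. Gas-phase electronic energy is meant, counted from the separated molecules.

The climb to the saddle point comes out as a barrier of 11.2 kcal/mol. The blind forecast of 12.0 kcal/mol for the barrier lies 0.8 kcal/mol over the calculated value. For the step as a whole the calculation finds an energy of reaction of -25.6 kcal/mol between the separated, relaxed molecules of the two sides. A single starting conformer stands behind the barrier.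

Now the bonds themselves. Wiberg bond orders and charges come from GFN2-xTB. The two new bonds show a bond order of 0.39 for C7-C9 in the transition structure and a bond order of 0.25 for C1-C8. The alkene of the substrate shows a bond order of 1.38 for C7-C1. The diene unit of the ring has a bond order of 1.41 for C9-C2, a bond order of 1.40 for C2-C4 and a bond order of 1.49 for C4-C8.

Distances complete the picture. The optimised product has a C7-C9 distance of 1.57 Å at the path's end and C1-C8 at 1.58 Å at the path's product end. The saddle point has C7-C9 at 2.07 Å. The guess of 2.11 Å for C7-C9 is 0.04 Å longer than the calculated value. The other new bond appears as C1-C8 at 2.33 Å at the saddle. The guess of 2.33 Å for C1-C8 is exactly the calculated value. The carbonyl group on the alkene lies under the diene (endo), and the other approach is not told here.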